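Bonds to make and break, by atom label, read off this drawing: `C[C:3](N)([CH:6]=O)[CH2:1][CH3:7]>>C[C:3](N)=[CH2:1].O=[CH:6][CH3:7]`. In this step, as in every member of its class, a carbon-carbon bond forms, two carbon-carbon bonds break and a carbon-carbon single bond becomes a double bond; the members are steps that start from one molecule, all from two public data sets and recomputed here. The class takes in which changing bonds share an atom and leaves out all else in a structure; in size the members go up to 10 non-hydrogen atoms.

Note to self, start with the reactant `[CH3:7][CH2:1][C:3](C)(N)[CH:6]=O`: one neutral acyclic molecule, an alpha-amino aldehyde. C3 is a quaternary carbon. It carries a methyl group, an amino group, the aldehyde carbon C6 and the methylene carbon C1. C6 bears one hydrogen and a double bond to oxygen. C1 bears two hydrogens, and its remaining bond goes to C7, a methyl carbon. Now the changes, one by one. C7-C6 forms, joining two carbons that lie three bonds apart in the reactant, by way of C1 and C3. C3-C6 breaks, and this takes the aldehyde carbon off the quaternary centre. C1-C7 breaks, and this takes the methyl carbon off the methylene carbon. C3-C1 rises to a double bond. The reacting atoms are C1, C3, C6 and C7, and at the saddle point they form a ring of four atoms. What is new on the product side: one molecule has become two. `[CH2:1]=[C:3](C)N` is an enamine, with a new double bond from C3 to C1, and C1 is now a terminal methylene. `[CH3:7][CH:6]=O` is acetaldehyde, and its aldehyde carbon C6 now bears C7 as a methyl group.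

In this class one molecule passes through the saddle point; level, geometries and harmonic frequencies: B3LYP-D3(BJ)/def2-SVP; an ideal gas, 298.15 K, 1 atm; barriers count from the minimum at the reactant end of the path. To the electronic barrier are added the changes in zero-point energy and thermal enthalpy and the entropy term, which is minus the temperature times the change in entropy. This step's barrier is 89.7 kcal/mol in electronic energy and 87.5 kcal/mol in free energy: a correction of -2.2 kcal/mol. Over 406 counted steps of the class: a median correction of -2.1 kcal/mol, -3.5 kcal/mol to -1.0 kcal/mol for four in five; this step's correction lies inside that range. To estimate a further step of this class, take 2.1 kcal/mol off its electronic barrier and expect to be within 1.4 kcal/mol, as for at least four in five counted steps. Checked on this step itself: 87.6 kcal/mol from the rule, 87.5 kcal/mol from the calculation, a distance of 0.1 kcal/mol, inside the margin.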